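What does it take for this azide to close a ring onto this alkene?

Good question, and we can take it slowly. Let us begin at the reactant end of the path, with the reaction as drawn: `N#Cc1cccc([N:1]=[N+:8]=[N-:3])c1.C/[CH:7]=[CH:5]/C=O>>C[C@@H:7]1[N:3]=[N:8][N:1](c2cccc(C#N)c2)[C@H:5]1C=O`.

On the left stands `N#Cc1cccc([N:1]=[N+:8]=[N-:3])c1`, whose chain of three nitrogens runs N1, N8, N3. N1 is bonded to the aromatic ring, which also bears a cyano group; N8 carries a formal plus charge and N3 a formal minus charge. The partner `C/[CH:7]=[CH:5]/C=O` holds the double bond C5-C7, with an aldehyde group on C5 and a methyl group on C7. At this end of the path the two molecules share no bond.

Now read the right-hand side, `C[C@@H:7]1[N:3]=[N:8][N:1](c2cccc(C#N)c2)[C@H:5]1C=O`. Two bonds form, N1-C5 and N3-C7, and a ring of five atoms appears in the drawing: N1, N8, N3, C7, C5. C5-C7 drops to a single bond, and so does N1-N8. The formal charges are gone from the right-hand side, and the cyano and aldehyde groups stand there as they stood on the left.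

As drawn, from left to right, this step is a 1,3-dipolar cycloaddition of an azide to an alkene.

We need two conventions for the walk along the path. Here energies are given in electronic energy at B3LYP-D3(BJ)/def2-SVP in the gas phase and a barrier is counted from the complex of the two partners, unless something else is named. Also, by bond order is meant the Wiberg bond order in the IAO basis, by charge the IAO charge.

Fix your eye on two pairs of atoms, N1 with C5 and N3 with C7. 1% of the way along the stretch of the path in which the bonds change, the electronic energy at B3LYP-D3(BJ)/def2-SVP in the gas phase lies 9.7 kcal/mol above the complex of the two partners; N1-C5 measures 2.53 Å (bond order 0.04), N3-C7 measures 2.58 Å (0.06).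

Where does the transition state lie? The transition state is reached at 47% of the stretch of the path in which the bonds change.

How high is the barrier there? The calculation gives a barrier of 20.4 kcal/mol above the complex of the two partners, in electronic energy at B3LYP-D3(BJ)/def2-SVP in the gas phase. Beside it stands a barrier of 25.3 kcal/mol above the complex of the two partners, in electronic energy at ωB97M-V/def2-TZVP//B3LYP-D3(BJ)/def2-SVP in the gas phase.

Is this transition state early or late? Early or late is judged here by the bond orders: on average the two forming bonds have come 38% of their way at the transition state (early under 40%, late over 60%), which makes it early; the place on the way, in per cent of the stretch, is a second measure.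

In the transition state the reacting atoms form a ring of five atoms, and the arrangement is s-trans: the oxygen of the carbonyl group on C5 stands on the side of its bond to C5 away from the double bond C5-C7. The path has a single stage.

Look again at N1-C5 and N3-C7, now on the product side of the transition state. 74% of the way along the stretch of the path in which the bonds change, the electronic energy at B3LYP-D3(BJ)/def2-SVP in the gas phase lies 11.0 kcal/mol above the complex of the two partners; N1-C5 measures 1.90 Å (bond order 0.63), N3-C7 measures 1.68 Å (0.80).

At 74% of that stretch the path is not yet at its end: the energy there lies 26.6 kcal/mol above the minimum at the product end of the path. For the whole step the calculation finds a reaction energy that comes to -15.6 kcal/mol between the minima at the two ends of the path, in electronic energy at B3LYP-D3(BJ)/def2-SVP in the gas phase.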